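On the left of `C[N+:3](=[CH2:4])[CH2-:2].C[C:7](C1CCC1)=[CH2:1]>>C[N:3]1[CH2:4][CH2:1][C@:7](C)(C2CCC2)[CH2:2]1`, N3 carries a methyl group between two methylene ends, C2 and C4, and the alkene has a methylene end at C1 and both a methyl group and a cyclobutyl ring on C7. As drawn, from left to right, this step is a 1,3-dipolar cycloaddition of an azomethine ylide to an alkene. Two new bonds form, C4-C1 and C2-C7, while C1-C7 and N3-C4 drop to single bonds. The product `C[N:3]1[CH2:4][CH2:1][C@:7](C)(C2CCC2)[CH2:2]1` holds a ring of five atoms, with the methyl and cyclobutyl groups both on C7.

From the structures one would expect a very reactive dipole, with no stabilizing acceptor on either end. The forecaster reasoned that the frontier orbital gap toward an ordinary alkene should be small. The forecaster judged that the methyl and cyclobutyl groups raise the alkene's occupied orbital, and it expected this to help the addition, probably mistakenly, since such an ylide reacts mainly through its own occupied orbital and the alkene's empty one. Two strong carbon-carbon single bonds should release energy, and the relief of the ylide's charge separation should add to it. The forecaster reasoned that the quaternary centre at C7 should trim that gain.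

How high is the barrier? Here the level is ωB97M-V/def2-TZVP//B3LYP-D3(BJ)/def2-SVP in the gas phase, energies are told in electronic energy and a barrier is measured from the separated molecules, save where something else is named. The calculation gives a 2.1 kcal/mol barrier in electronic energy above the separated molecules at ωB97M-V/def2-TZVP//B3LYP-D3(BJ)/def2-SVP in the gas phase. The blind forecast of 9.0 kcal/mol for the barrier in electronic energy above the separated molecules at ωB97M-V/def2-TZVP//B3LYP-D3(BJ)/def2-SVP in the gas phase came out 6.9 kcal/mol too high.

The same saddle point carries other numbers in other kinds of energy. Zero-point energy comes next, with a 3.9 kcal/mol barrier in electronic energy with zero-point energy above the separated molecules at ωB97M-V/def2-TZVP//B3LYP-D3(BJ)/def2-SVP in the gas phase. Enthalpy brings a 3.2 kcal/mol barrier in enthalpy above the separated molecules at ωB97M-V/def2-TZVP//B3LYP-D3(BJ)/def2-SVP in the gas phase. The quantity that enters a rate expression is the difference between the saddle point and the starting molecules at a given temperature and standard state, with thermal motion counted in. Here the step has a 16.8 kcal/mol barrier in free energy (harmonic, 1 atm) above the separated molecules at ωB97M-V/def2-TZVP//B3LYP-D3(BJ)/def2-SVP in the gas phase. Treating the low modes after Grimme yields a 17.2 kcal/mol barrier in free energy (low modes after Grimme, 1 atm) above the separated molecules at ωB97M-V/def2-TZVP//B3LYP-D3(BJ)/def2-SVP in the gas phase. A change of standard state gives a 15.0 kcal/mol barrier in free energy (harmonic, 1 M) above the separated molecules at ωB97M-V/def2-TZVP//B3LYP-D3(BJ)/def2-SVP in the gas phase. Both changes at once give a 15.3 kcal/mol barrier in free energy (low modes after Grimme, 1 M) above the separated molecules at ωB97M-V/def2-TZVP//B3LYP-D3(BJ)/def2-SVP in the gas phase.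

The complex of the two partners is a second starting point for the count. From the complex, the computed path shows a 7.0 kcal/mol barrier in electronic energy above the complex of the two partners at ωB97M-V/def2-TZVP//B3LYP-D3(BJ)/def2-SVP in the gas phase. Enthalpy on that zero comes to a 6.8 kcal/mol barrier in enthalpy above the complex of the two partners at ωB97M-V/def2-TZVP//B3LYP-D3(BJ)/def2-SVP in the gas phase. The same zero carries an 11.3 kcal/mol barrier in free energy (harmonic, 1 atm) above the complex of the two partners at ωB97M-V/def2-TZVP//B3LYP-D3(BJ)/def2-SVP in the gas phase. As for the distance between the two zeros, counted from the complex of the two partners the barrier in electronic energy at B3LYP-D3(BJ)/def2-SVP in the gas phase is 6.1 kcal/mol higher than counted from the separated molecules. The depth of the complex is no sharp number here: in a double-zeta basis close partners borrow each other's basis functions, and that lowers both the complex and the transition state by a few kcal/mol against the separated molecules.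

The last question is where the step leads. The path has a -63.5 kcal/mol reaction energy in electronic energy between the minima at the two ends of the path at ωB97M-V/def2-TZVP//B3LYP-D3(BJ)/def2-SVP in the gas phase. The geometry level has a -57.0 kcal/mol reaction energy in electronic energy between the minima at the two ends of the path at B3LYP-D3(BJ)/def2-SVP in the gas phase. The two sides show a -72.5 kcal/mol reaction energy in electronic energy between the separate, relaxed molecules of the two sides at ωB97M-V/def2-TZVP//B3LYP-D3(BJ)/def2-SVP in the gas phase. The blind forecast of -52.0 kcal/mol for the reaction energy in electronic energy between the separate, relaxed molecules of the two sides at ωB97M-V/def2-TZVP//B3LYP-D3(BJ)/def2-SVP in the gas phase came out 20.5 kcal/mol too high.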